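I start from the drawing alone: `C[C:4]1=[CH:10][CH2:2][S:6](=O)(=O)[CH2:5][CH:3]=[C:1]1c1ccccc1Cl>>C/[C:4]([CH:10]=[CH2:2])=[C:1](\c1ccccc1Cl)[CH:3]=[CH2:5].O=[S:6]=O`

The ring has seven atoms. Sulfur S6 carries two oxygens. Its neighbours are the methylene carbons C2 and C5, and neither of these bears a substituent. C2 is bonded to C10, and C5 is bonded to C3. C10 is double-bonded to C4, which carries a methyl group. C3 is double-bonded to C1, which carries a chlorophenyl group. C4 and C1 are bonded to each other, so the two ring double bonds are joined.

Now the right side. S6 leaves with both oxygens. C2-S6 breaks. C5-S6 breaks. C2-C10 rises to a double bond. C3-C5 rises to a double bond. C4-C1 rises to a double bond. C10-C4 drops to a single bond. C1-C3 drops to a single bond.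

As drawn, from left to right, this step is a cheletropic loss of sulfur dioxide from a 2,7-dihydrothiepine 1,1-dioxide to a hexa-1,3,5-triene whose middle double bond is cis along the chain.

In the triene that forms, the chain runs cis through the middle double bond, so the two other groups on that bond, one of them a methyl group, stand cis to each other; whether the bond is labelled E or Z depends only on the priority ranks of its groups.

What should this cost? A forecaster expected both carbon-sulfur bonds to break in one concerted event. The forecaster reasoned that the methyl and chlorophenyl groups would help the growing triene. The forecaster argued that losing the ring's puckering would favour the forward step. It expected the larger ring and the conjugated product to make the climb easier than from a five-membered ring of the same kind.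

The energy of the product side was a separate question. The forecaster thought that new pi bonds and conjugation would repay the two lost carbon-sulfur bonds only in part. It expected the products to lie above the reactant in electronic energy.

I need real values now. What follows is electronic energy at ωB97M-V/def2-TZVP on geometries from B3LYP-D3(BJ)/def2-SVP in the gas phase wherever nothing else is named, with each barrier counted from the reactant at its lowest located minimum.

I begin with the bare saddle point, which stands at a barrier of 39.5 kcal/mol in electronic energy above the reactant at its lowest located minimum at ωB97M-V/def2-TZVP//B3LYP-D3(BJ)/def2-SVP in the gas phase. On the height of this climb, the blind forecast of 27.0 kcal/mol for the barrier in electronic energy above the reactant at its lowest located minimum at ωB97M-V/def2-TZVP//B3LYP-D3(BJ)/def2-SVP in the gas phase came out 12.5 kcal/mol too low.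

I go through the kinds of energy one at a time. Zero-point energy comes in, and I read a barrier of 36.5 kcal/mol in electronic energy with zero-point energy above the reactant at its lowest located minimum at ωB97M-V/def2-TZVP//B3LYP-D3(BJ)/def2-SVP in the gas phase. Enthalpy is my next stop, with a barrier of 37.2 kcal/mol in enthalpy above the reactant at its lowest located minimum at ωB97M-V/def2-TZVP//B3LYP-D3(BJ)/def2-SVP in the gas phase. The harmonic treatment brings me to a barrier of 35.1 kcal/mol in free energy (harmonic, 1 atm) above the reactant at its lowest located minimum at ωB97M-V/def2-TZVP//B3LYP-D3(BJ)/def2-SVP in the gas phase. The low modes get their own treatment, and I note a barrier of 35.4 kcal/mol in free energy (low modes after Grimme, 1 atm) above the reactant at its lowest located minimum at ωB97M-V/def2-TZVP//B3LYP-D3(BJ)/def2-SVP in the gas phase.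

One convention remains. The standard state of a free energy for dissolved molecules is the fixed molar concentration to which every species is referred, in place of a fixed gas pressure. The harmonic count on that footing is a barrier of 35.1 kcal/mol in free energy (harmonic, 1 M) above the reactant at its lowest located minimum at ωB97M-V/def2-TZVP//B3LYP-D3(BJ)/def2-SVP in the gas phase. The low-mode count on that footing is a barrier of 35.4 kcal/mol in free energy (low modes after Grimme, 1 M) above the reactant at its lowest located minimum at ωB97M-V/def2-TZVP//B3LYP-D3(BJ)/def2-SVP in the gas phase.

Next comes the starting point. So far I have counted from the reactant at its lowest located minimum. The reactant end of the path offers a second start. Counting from there, I have a barrier of 39.4 kcal/mol in electronic energy above the minimum at the reactant end of the path at ωB97M-V/def2-TZVP//B3LYP-D3(BJ)/def2-SVP in the gas phase.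

Last, I look at where the step leads. The path ends with a reaction energy in electronic energy between the minima at the two ends of the path at ωB97M-V/def2-TZVP//B3LYP-D3(BJ)/def2-SVP in the gas phase that comes to 25.2 kcal/mol. The geometry level shows a reaction energy in electronic energy between the minima at the two ends of the path at B3LYP-D3(BJ)/def2-SVP in the gas phase that comes to 15.9 kcal/mol. The separated products show a reaction energy in electronic energy between the separate, relaxed molecules of the two sides at ωB97M-V/def2-TZVP//B3LYP-D3(BJ)/def2-SVP in the gas phase that comes to 23.3 kcal/mol. The blind forecast of 10.0 kcal/mol for the reaction energy in electronic energy between the separate, relaxed molecules of the two sides at ωB97M-V/def2-TZVP//B3LYP-D3(BJ)/def2-SVP in the gas phase came out 13.3 kcal/mol too low.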